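`CN(C)C(=O)C(C)(C)[C:9]1([Cl:7])[N:2]=[N:8]1`

C9-N2 and C9-N8 are the bonds that have to break, and the drawing makes no bond between atoms that were apart: `CN(C)C(=O)C(C)(C)[C:9]1([Cl:7])[N:2]=[N:8]1>>CN(C)C(=O)C(C)(C)[C:9][Cl:7].[N:2]#[N:8]`.

The step drawn here, read from left to right, is a loss of dinitrogen from a diazirine to a carbene.

What is the reactant? It holds a ring of three atoms, C9, N2 and N8, and N2 and N8 are joined by a double bond.

What sits at the ring carbon? C9 carries two substituents outside the ring. One is the chlorine Cl7. The other is a quaternary carbon that bears two methyl groups and the carbonyl carbon of a dimethylamide group.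

What sits at the nitrogens? N2 and N8 carry no substituent: each is bonded to C9 and to the other nitrogen.

What is new in the products? The ring is gone, and there are two molecules. N2 and N8 form dinitrogen, drawn with a triple bond between them. C9 is the carbene centre, with two neighbours, Cl7 and the quaternary carbon.

Gas phase, electronic energies, barriers from the reactant at its lowest located minimum; the geometries come from B3LYP-D3(BJ)/def2-SVP.

This step's barrier is 39.2 kcal/mol at M06-2X/def2-TZVP and 36.6 kcal/mol at ωB97M-V/def2-TZVP: it moves by -2.6 kcal/mol. The moves of 106 steps computed alike in its class have the median -2.1 kcal/mol; eight of ten moves range from -2.4 kcal/mol to -1.8 kcal/mol: this step lies under the lower end of that span. For a next step computed alike, put the ωB97M-V/def2-TZVP barrier at the M06-2X/def2-TZVP barrier plus the class's median, allowance 0.3 kcal/mol: in eight of ten cases or more a counted step stayed within the allowance. With nothing added this step's barriers at M06-2X/def2-TZVP and at ωB97M-V/def2-TZVP lie 2.6 kcal/mol apart; adding the median gives 37.1 kcal/mol and leaves 0.5 kcal/mol: outside the allowance. The 106 steps counted include this step.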